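How far does the barrier of this step shift between two kinds of calculation, and what do I allow for on a next step of its class: `C[C:8](C)(/[CH:4]=[CH:7]/O)[NH2:3]>>C[C:8](C)=[CH:4][C@H:7](O)[NH2:3]`?

Let us begin with the bonds: N3-C7 has to be made, and C8-N3 has to be broken. Steps of two public data sets, computed anew, with the same pattern of forming, breaking and order-changing bonds between the same elements make up its class.

Now look at what sits at each reacting atom in the reactant, which is a single neutral open-chain molecule. C8 is a saturated carbon with four neighbours: two methyl groups, the amino nitrogen N3 and the alkene carbon C4. C4 carries one hydrogen and is double-bonded to C7. C7 carries one hydrogen and a hydroxyl group, and the reactant is therefore an enol with an amino group on the carbon next to its double bond. That double bond is drawn trans, with C8 and the oxygen on opposite sides of it. C4 bears no heteroatom on either side of the arrow.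

The nitrogen has to leave one end of the three-carbon chain C8, C4, C7 and attach at the other end. No atom comes in from outside, and the product is an isomer of the reactant. In the same step, C7-C4 drops to a single bond and C8-C4 rises to a double bond. At the saddle point, N3, C8, C4 and C7 form a ring of four atoms.

In the product, C7 bears the hydroxyl group, the amino group and one hydrogen, and it is drawn with a defined configuration. C8 keeps its two methyl groups and is now an alkene carbon.

The geometries come from B3LYP-D3(BJ)/def2-SVP; the barriers, electronic energies in the gas phase, count from the minimum at the reactant end of the path. From M06-2X/def2-TZVP to ωB97M-V/def2-TZVP this step's barrier goes from 71.1 kcal/mol to 69.1 kcal/mol: by -2.0 kcal/mol. That move has a median of -1.5 kcal/mol in its class (181 steps computed alike) and runs from -2.2 kcal/mol to -0.9 kcal/mol in eight of ten: this step lies inside that span. In eight of ten or more of these steps the class's median, added to the barrier at M06-2X/def2-TZVP, gave the barrier at ωB97M-V/def2-TZVP to within 0.7 kcal/mol: on a next step of the class computed alike allow for that much. For this step the sum is 69.6 kcal/mol and the barrier at ωB97M-V/def2-TZVP 69.1 kcal/mol: 0.5 kcal/mol apart, within the allowance; with nothing added the two barriers lie 2.0 kcal/mol apart; this step is itself among the 181 steps counted.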